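The forecaster could see the drawn structures, the list of bonds that change, and the method to be used. It could not see a single energy, length or bond order from the calculation.

The starting material is `C=C(/C=C\C)OCC`, written with labels as `CCO[C:1](=[CH2:3])/[CH:5]=[CH:8]\[CH3:2]`. C1 carries the ethoxy group and a methylene end, C3. From C1 the chain runs through C5 and C8 to the methyl carbon C2, which holds H2. In the product, `[CH2:2]=[CH:8]/[CH:5]=[C:1](\[CH3:3])OCC`, that hydrogen sits on C3. The bond H2-C2 breaks and the bond H2-C3 forms. The drawn double bonds move along the chain by one place. C1-C3 drops to a single bond and C8-C5 drops to a single bond. C5-C1 rises to a double bond and C2-C8 rises to a double bond. Nothing is added to the molecule and nothing leaves it.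

The forecaster reasoned that the geometry drawn at C8-C5 should already bring the methyl group close to the methylene end. It expected the hydrogen to pass from one carbon to the other in a single event, with no intermediate and one barrier to cross. The forecaster thought that the ethoxy group on C1 would feed some electron density into the chain, and that this should ease the barrier slightly against a chain with no such group. It argued that this help should stay slight, since the crossing point was thought to carry hardly any separation of charge. On the energy balance, the forecaster judged that both sides should lie close in energy, since each was pictured as the same kind of conjugated system. From that the forecaster inferred that the hydrogen should sit about midway between C2 and C3 at the crossing point, and that both partial bonds should be stretched to about the same degree. It concluded that the transition state should be central.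

Now to the computed result, starting with the geometry around the moving hydrogen. On the departing side, the path begins with H2-C2 at 1.10 Å at the reactant end of the path, and the optimised saddle point has H2-C2 at 1.42 Å at the transition state. For this bond, the forecast of 1.42 Å for H2-C2 was exactly right, which counts as a hit. On the arriving side, the saddle point shows H2-C3 at 1.45 Å, and the path finishes with H2-C3 at 1.10 Å at the product end of the path. The blind forecast of 1.40 Å for H2-C3 at the transition state was 0.05 Å too short, which counts as a hit.

Distances are one way to look at the hydrogen; bond orders are another. A word on terms: by bond order is meant the Wiberg bond order in the IAO basis, by charge the IAO charge, at B3LYP-D3(BJ)/def2-SVP. The hydrogen at the saddle point keeps a bond order of 0.47 for H2-C2 at the transition state and already has a bond order of 0.45 for H2-C3. Along the carbon chain the same structure has a bond order of 1.33 for C1-C3, a bond order of 1.35 for C5-C1 and a bond order of 1.49 for C8-C5, and at the methyl end a bond order of 1.37 for C2-C8. Counted as progress, H2-C2 stands at 51% of its change in bond order, and H2-C3 stands at 48% of its change in bond order. H2-C2 and H2-C3 are about equally far along at the transition state. Along the path the bonds change in one stage, with a synchronicity of 0.97 at the transition state. As to where the saddle point lies on the path, the blind forecast that the transition state would be central holds: the transition state is central.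

What remains is the height of the climb and the balance between the two sides. The convention for energies comes next: unless something else is named, an energy here is an electronic energy with zero-point energy at ωB97M-V/def2-TZVP on geometries from B3LYP-D3(BJ)/def2-SVP in the gas phase, and a barrier is counted from the reactant at its lowest located minimum. For the balance, the calculation gives a reaction energy in electronic energy with zero-point energy between the separate, relaxed molecules of the two sides at ωB97M-V/def2-TZVP//B3LYP-D3(BJ)/def2-SVP in the gas phase that comes to -2.8 kcal/mol. The hydrogen transfer itself comes out with a barrier of 37.5 kcal/mol in electronic energy with zero-point energy above the reactant at its lowest located minimum at ωB97M-V/def2-TZVP//B3LYP-D3(BJ)/def2-SVP in the gas phase. Against that number, the blind forecast of 34.0 kcal/mol for the barrier in electronic energy with zero-point energy above the reactant at its lowest located minimum at ωB97M-V/def2-TZVP//B3LYP-D3(BJ)/def2-SVP in the gas phase was 3.5 kcal/mol too low.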